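Which groups sit at the reacting atoms? The step as drawn is `COC[C:2](=[CH2:7])[CH2:8][O:9][C:3](SC)=[S:5]>>COC[C:2]([CH2:7][S:5][C:3](SC)=[O:9])=[CH2:8]`.

In the reactant, C2 carries a methoxymethyl group. It is double-bonded to the terminal methylene C7 and single-bonded to the methylene C8, which bears O9. O9 links C8 to the thiocarbonyl carbon C3, and C3 carries a methylthio group and the doubly bonded sulfur S5.

As drawn, from left to right, this step is a concerted [3,3] rearrangement of an O-allylic thiono compound to the S-allylic thiolo compound.

Which bonds change, and between which atoms? S5-C7 forms and O9-C8 breaks. C3-O9 rises to a double bond and S5-C3 drops to a single bond: C3 now bears a carbonyl oxygen, the methylthio group and S5. C8-C2 rises to a double bond and C2-C7 drops to a single bond: C8 is now the terminal methylene, and C7 bears S5.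

What shape do the reacting atoms take at the saddle point? There C2, C7, S5, C3, O9 and C8 form a ring of six atoms, a boat.

Both barriers are electronic energies in the gas phase, counted from the reactant at its lowest located minimum, on geometries from B3LYP-D3(BJ)/def2-SVP.

Between B3LYP-D3(BJ)/def2-SVP and ωB97M-V/def2-TZVP this step's barrier moves by +4.6 kcal/mol: from 26.7 kcal/mol to 31.3 kcal/mol. For that change the class's median is +5.1 kcal/mol over 201 steps computed alike; eight of ten lie between +4.1 kcal/mol and +5.8 kcal/mol; this step lies inside that span. A next step of this class computed alike: its barrier at B3LYP-D3(BJ)/def2-SVP plus the class's median, give or take 1.0 kcal/mol, is what to expect at ωB97M-V/def2-TZVP: it held in eight of ten or more of these steps. This step itself: 26.7 kcal/mol at B3LYP-D3(BJ)/def2-SVP against 31.3 kcal/mol at ωB97M-V/def2-TZVP, 4.6 kcal/mol apart; with the median added 31.8 kcal/mol, 0.5 kcal/mol apart: within the allowance. This step is itself among the 201 steps counted.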